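At the reactant end of the path stands `c1cncc(/[CH:8]=[CH:5]\[CH2:2][O:6][CH:9]=[CH2:3])c1`, an allyl vinyl ether that carries a pyridine ring. The labelled atoms make a chain. C3 is the terminal methylene carbon of the vinyl group and is joined by a double bond to C9. C9 is bonded to the ether oxygen O6, and O6 to the methylene carbon C2. C2 is bonded to C5, and C5 is joined by a double bond to C8, the carbon that bears the pyridine ring. The product is `c1cncc([C@H:8]([CH2:3][CH:9]=[O:6])[CH:5]=[CH2:2])c1`, an aldehyde with a terminal vinyl group.

Setting the two drawings side by side gives the list of changes. C3-C8 forms, and this new bond joins the two ends of the chain. O6-C2 breaks, which cuts the chain in its middle. C9-O6 rises to a double bond and becomes the carbonyl group. C2-C5 rises to a double bond and becomes the new vinyl group. C3-C9 drops to a single bond, and C5-C8 drops to a single bond. C8 ends with four different neighbours and is a stereocentre in the product. In the transition state the reacting atoms form a ring of six atoms with a chair shape.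

Three things remain open in the drawings. How high is the barrier? Where on the path does the transition state lie? Do the carbon-carbon bond and the carbon-oxygen bond change together, or one after the other?

Two conventions are needed to follow the path. For the bonds, bond orders are Wiberg bond orders in the IAO basis and charges are IAO charges. For the energies, unless something else is named, an energy here is an electronic energy at B3LYP-D3(BJ)/def2-SVP in the gas phase, and a barrier is counted from the minimum at the reactant end of the path.

The two bonds to watch on the climb are the ether bond at C2 and the gap between the chain ends. On the way up, at 23% of the stretch of the path in which the bonds change the electronic energy at B3LYP-D3(BJ)/def2-SVP in the gas phase is 23.8 kcal/mol above the minimum at the reactant end of the path, with C3-C8 at 2.57 Å (bond order 0.12), O6-C2 at 1.74 Å (0.65).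

The next thing to look for is the top of the profile. In the calculation, the transition state comes at 41% of the stretch of the path in which the bonds change. The height there comes out as a barrier of 28.0 kcal/mol in electronic energy above the minimum at the reactant end of the path at B3LYP-D3(BJ)/def2-SVP in the gas phase. A single-point energy on the same geometries yields a barrier of 34.0 kcal/mol in electronic energy above the minimum at the reactant end of the path at ωB97M-V/def2-TZVP//B3LYP-D3(BJ)/def2-SVP in the gas phase.

The question of sequence is settled by following the bond orders of both bonds over the whole stretch. As for the sequence, along the path O6-C2 changes before C3-C8.

What remains is the product end, where the look goes to the length of the new carbon-carbon bond and to the distance between the oxygen and its former partner. On the far side of the profile, at 100% of the stretch of the path in which the bonds change the electronic energy at B3LYP-D3(BJ)/def2-SVP in the gas phase is 0.6 kcal/mol above the minimum at the reactant end of the path, with C3-C8 at 1.65 Å (bond order 0.90), O6-C2 at 2.48 Å (0.03).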